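Two groups stand out in the reactant, a carbonyl on one side of a four-membered ring and an alkene on the other, with a pyridine ring on the outer carbon of that alkene: `O=[C:5]1[CH2:1]/[C:2](=C\c2ccncc2)[O:7]1>>O=[C:5]=[O:7].C(c1ccncc1)=[C:2]=[CH2:1]`. As drawn, from left to right, this step is a loss of carbon dioxide from a 4-alkylidene beta-lactone to an allene. The ring is made up of C1, C2, O7 and C5. C5 is the carbonyl carbon: it carries the exocyclic oxygen and is bonded to the ring oxygen O7. C1 is a methylene group lying between the carbonyl carbon C5 and the alkene carbon C2. C2 is bonded to O7 and holds the exocyclic double bond to a carbon that bears one hydrogen and the pyridine ring, joined through the ring position opposite the nitrogen. Two ring bonds break, C1-C5 and O7-C2, and that opens the ring into two molecules. In one, C5-O7 rises to a double bond, and C5 now bears two doubly bonded oxygens. In the other, C1-C2 rises to a double bond, and C2 now stands between two double bonds, with a methylene end at C1. On geometries from B3LYP-D3(BJ)/def2-SVP throughout: electronic energies in the gas phase, with barriers from the reactant at its lowest located minimum. Between B3LYP/def2-SVP and B3LYP-D3(BJ)/def2-SVP this step's barrier moves by -0.3 kcal/mol: from 50.1 kcal/mol to 49.8 kcal/mol. The class's own record, 60 steps computed alike: a median move of -0.8 kcal/mol, eight of ten from -1.4 kcal/mol to -0.4 kcal/mol: this step lies over the upper end of that span. Take the barrier at B3LYP/def2-SVP of a next step computed alike and add the median of its class; the barrier at B3LYP-D3(BJ)/def2-SVP should lie within 0.6 kcal/mol of that: of the steps counted, eight of ten or more bear that out. This step's own barriers, 50.1 kcal/mol at B3LYP/def2-SVP and 49.8 kcal/mol at B3LYP-D3(BJ)/def2-SVP, differ by 0.3 kcal/mol; adding the median gives 49.3 kcal/mol and leaves 0.5 kcal/mol: within the allowance; on this step the median added makes the miss larger, not smaller; the allowance is the longer of the span's two sides from the median, so a step beyond the end nearer the median can still lie within the allowance. The 60 steps counted include this step.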